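On seeing the two structures, the forecaster thought of a four-centre addition in which a hydrogen would cross a small ring while two carbons reach for each other. The molecules are `[CH2:8]=NC(C)C` and `[NH:1]=[C:3]=O`, and the product is `CC(C)/N=[CH:8]\[C:3]([NH2:1])=O`. As drawn, C3-C8 forms, N1-H8 forms and C8-H8 breaks, while the isopropyl group and the oxygen on C3 stay where they are.

How high would such a step be? The forecaster reasoned that the hydrogen would have to migrate while the orbitals at the two carbons find overlap. It reasoned that the bond to hydrogen at C8 would be a strong one and that C8 would offer little electron density. The forecaster judged that an electrophilic C3 and a proton-accepting N1 could give some push and pull, and it expected this to ease the climb only in part. The barrier was therefore expected to be a demanding one.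

Where would the hydrogen stand at the top? The forecaster pictured it near the midpoint of its transfer, and it expected the two distances to H8 to be almost equal. The breaking bond was expected to be the slightly longer of the two. Between reactant and product, the saddle point was expected to be central.

Now the calculation, beginning with names: partner A is `[CH2:8]=NC(C)C`, which bears C8 and H8, and partner B is `[NH:1]=[C:3]=O`, which bears N1 and C3. At the saddle point the reacting atoms form a ring of four atoms, C8, H8, N1 and C3.

What does the motion over the top look like? The optimised structure has a single imaginary frequency of 1820i cm-1. Within that mode, of the stretching of the three forming and breaking bonds in the imaginary mode, C8-H8 makes up 57%, and of the stretching of the three forming and breaking bonds in the imaginary mode, N1-H8 makes up 42%.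

How long is the bond that is being given up? It starts as C8-H8 at 1.11 Å at the reactant end of the path, and the saddle point shows C8-H8 at 1.34 Å at the transition state. The forecast of 1.38 Å for C8-H8 was 0.04 Å too long, which counts as a hit.

And the bond that takes the hydrogen up? The computed structure has N1-H8 at 1.38 Å, on its way to N1-H8 at 1.01 Å at the product end of the path. On this distance, the blind forecast of 1.32 Å for N1-H8 at the transition state was 0.06 Å too short, which counts as a hit.

The carbon-carbon contact closes the ring, with C3-C8 at 1.90 Å.

What does the climb cost? A word on conventions is needed here: barriers are counted from the complex of the two partners; unless something else is named they are given in electronic energy, in the gas phase, at ωB97M-V/def2-TZVP//B3LYP-D3(BJ)/def2-SVP. Counted from the free molecules, the calculation finds a 61.3 kcal/mol barrier in electronic energy above the separated molecules at B3LYP-D3(BJ)/def2-SVP in the gas phase. This can be split between the two molecules: the electronic distortion energy of partner A at B3LYP-D3(BJ)/def2-SVP in the gas phase, 20.8 kcal/mol, is smaller than that of partner B, 35.1 kcal/mol. Beside these two terms stands an electronic interaction energy of 5.5 kcal/mol between the two distorted partners at the transition state at B3LYP-D3(BJ)/def2-SVP in the gas phase. From the complex, the step has a 69.2 kcal/mol barrier in electronic energy above the complex of the two partners at ωB97M-V/def2-TZVP//B3LYP-D3(BJ)/def2-SVP in the gas phase. As to that height, the blind forecast of 45.0 kcal/mol for the barrier in electronic energy above the complex of the two partners at ωB97M-V/def2-TZVP//B3LYP-D3(BJ)/def2-SVP in the gas phase was 24.2 kcal/mol too low.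

How far have the bonds come at the top? For what follows, the bond orders are of Wiberg's kind, in the IAO basis and the charges are IAO charges, at B3LYP-D3(BJ)/def2-SVP. Bond by bond, C8-H8 has made 55% of its change in bond order at the transition state, C3-C8 has made 47% of its change in bond order, and N1-H8 has made 36% of its change in bond order. Over the set, on average the three forming and breaking bonds stand at 46% of their change in bond order. Regarding the place of the saddle point on the path, the blind forecast that the transition state would be central holds: the saddle point is central.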